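In `C[N-:1][N+:9]#[C:7]C(F)(F)F.CO[C@@H](C)[CH:2]=[O:6]>>CO[C@@H](C)[C@H:2]1[N:1](C)[N:9]=[C:7](C(F)(F)F)[O:6]1`, two bonds have to be made, C7-O6 and N1-C2, and none has to be broken outright. The step drawn here, read from left to right, is a 1,3-dipolar cycloaddition of a nitrile imine to a carbonyl group.

What are you looking at on the left? Take the nitrile imine, `C[N-:1][N+:9]#[C:7]C(F)(F)F`. Its reacting atoms run in a chain: C7, then N9, then N1. C7 bears the trifluoromethyl group and is joined to N9 by a triple bond. N9 carries the formal positive charge. N1 carries the formal negative charge and bears a methyl group.

And the other molecule? It is `CO[C@@H](C)[CH:2]=[O:6]`, an aldehyde. Its C2 is double-bonded to O6 and bears one hydrogen. The remaining neighbour of C2 is a stereocentre, which carries a methoxy group, a methyl group and a hydrogen.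

Which atom pairs with which? Look at the labels and you will see that the two ends of the chain each find a partner: C7 takes O6 and N1 takes C2. What becomes of the multiple bonds you started with? C7-N9 drops to a double bond, and O6-C2 drops to a single bond. N1 and N9 are joined by a single bond as drawn on both sides of the arrow.

What do you have on the right, then? A ring of five atoms: C2, N1, N9, C7 and O6, with no formal charges left on N1 or N9. C2 now bears O6, N1, a hydrogen and the methoxy-carrying side chain, and it is a new stereocentre as drawn.

Both barriers count from the separated molecules, at B3LYP-D3(BJ)/def2-SVP in the gas phase, with geometries and harmonic frequencies of that level; in this class two molecules meet at the saddle point. Vibrations keep half a quantum each even at absolute zero: the zero-point energy; its change on the way to the saddle point goes into the barrier. The barrier goes from 3.5 kcal/mol in electronic energy to 5.0 kcal/mol with zero-point energy: by +1.5 kcal/mol. In the 39 reactions counted for this class the median correction is +1.4 kcal/mol, four in five from +0.8 kcal/mol to +1.9 kcal/mol. Adding 1.4 kcal/mol to the electronic barrier of each of these reactions gave the one with zero-point energy to within 0.6 kcal/mol in at least four cases in five: the margin to keep. This reaction's own sum, 4.9 kcal/mol, misses the computed 5.0 kcal/mol by 0.1 kcal/mol: inside the margin.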